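Let us begin with what the forecaster could see: the drawn structures, the bonds that change, the level and the medium. It saw no number of the calculation. We write the reaction on the board and keep it there: `O=N[C:1]#[N:6].[OH2:7]>>O=N/[CH:1]=[N:6]/[OH:7]`. Partner A is `[OH2:7]`, which bears O7 and H7, and partner B is `[N:6]#[C:1]N=O`, which bears C1 and N6.

Reading the drawing, we find two bonds forming, C1-H7 and O7-N6, and one breaking, O7-H7. The triple bond between C1 and N6 is drawn as a double bond in the product, with the hydroxyl group on N6 and the new hydrogen on C1. The nitroso group stays on C1 throughout the drawing. At the transition state the reacting atoms form a ring of four atoms.

What can one reason from this alone? The forecaster reasoned that a four-membered arrangement is cramped. The forecaster judged that the hydrogen must be shared between two atoms and that orbital overlap would be poor. It reasoned that the nitroso group pulls electron density out of the triple bond. The forecaster argued that N6 would be a weaker donor and that the oxygen-nitrogen bond would gain little from it. The forecaster thought that the electron-poor carbon should accept a hydride-like hydrogen more readily than a plain one. The forecaster concluded that the barrier should lie somewhat below the value it would assign to an unsubstituted molecule. For the geometry, the forecaster expected O7-H7 to be well stretched and still unbroken at the transition state. The forecaster expected O7-N6 to be still long there. A hydrogen in mid-transfer and a partly made heavy-atom bond should place the transition state in the middle of the path.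

Now we turn to the calculation. Along the path the bonds change in one stage.

We start on the water side of the ring. Water brings O7-H7 measuring 0.97 Å at the reactant end of the path, and the optimised structure has O7-H7 measuring 1.25 Å at the transition state. The forecast of 1.28 Å for O7-H7 is 0.03 Å longer than the calculated value and counts as a hit.

The new bond to nitrogen is our next stop. The computed path has O7-N6 measuring 1.35 Å at the product end of the path, and the saddle point has O7-N6 measuring 1.66 Å at the transition state. The forecast of 1.70 Å for O7-N6 is 0.04 Å longer than the calculated value and counts as a hit.

On the carbon side of the ring we read C1-H7 measuring 1.40 Å, and then C1-H7 measuring 1.10 Å at the product end of the path.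

Lengths alone compare poorly across different pairs of atoms, and so we need a second measure. By bond order is meant the Wiberg bond order in the IAO basis, by charge the IAO charge, at B3LYP-D3(BJ)/def2-SVP. How far has each bond come? The saddle point carries C1-H7 with a bond order of 0.44 at the transition state, O7-N6 with a bond order of 0.78 and O7-H7 with a bond order of 0.42. The old multiple bond appears as C1-N6 with a bond order of 1.90. Measured against each bond's own change, C1-H7 stands at 48% of its change in bond order, O7-H7 stands at 52% of its change in bond order and O7-N6 stands at 69% of its change in bond order. The three forming and breaking bonds have made 56% of their change in bond order on average. The blind forecast that the transition state would be central holds: the saddle point is central.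

The atoms themselves come next, each transition-state charge set beside the reactant value. C1 carries a charge of 0.19 e on C1 at the reactant end of the path, and then a charge of -0.01 e on C1 at the transition state. O7 shows a charge of -0.66 e on O7 at the reactant end of the path, and then a charge of -0.41 e on O7 at the transition state. H7 has a charge of 0.35 e on H7 at the reactant end of the path, and then a charge of 0.29 e on H7 at the transition state. N6 has a charge of -0.20 e on N6 at the reactant end of the path, and then a charge of -0.12 e on N6 at the transition state.

Now for the cost of reaching this geometry. Barriers are counted from the separated molecules; unless something else is named they are given in electronic energy, in the gas phase, at ωB97M-V/def2-TZVP//B3LYP-D3(BJ)/def2-SVP. We split the climb into the deformation of each partner and the contact between them. The electronic distortion energy of partner A at B3LYP-D3(BJ)/def2-SVP in the gas phase, 29.3 kcal/mol, is larger than that of partner B, 20.2 kcal/mol. The 29.3 kcal/mol of electronic energy to distort partner A, the 20.2 kcal/mol of electronic energy to distort partner B and the electronic interaction energy of 14.4 kcal/mol between them add up to the barrier of 63.9 kcal/mol in electronic energy above the separated molecules at B3LYP-D3(BJ)/def2-SVP in the gas phase.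

That leaves the height of the barrier itself. On the geometries optimised at B3LYP-D3(BJ)/def2-SVP, the saddle point's and those of the minima on both sides, the barrier in electronic energy above the separated molecules in the gas phase comes to 63.9 kcal/mol at B3LYP-D3(BJ)/def2-SVP, 77.0 kcal/mol at M06-2X/def2-TZVP and 73.4 kcal/mol at ωB97M-V/def2-TZVP. The blind forecast of 48.0 kcal/mol for the barrier in electronic energy above the separated molecules at ωB97M-V/def2-TZVP//B3LYP-D3(BJ)/def2-SVP in the gas phase lies 25.4 kcal/mol under the calculated value.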